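`O=[C:4]=[CH:7]F.COC(=O)OC[CH:6]=[O:3]`

Which bonds have to be made and which broken among C4, C7, C6 and O3 in `O=[C:4]=[CH:7]F.COC(=O)OC[CH:6]=[O:3]>>COC(=O)OC[C@@H:6]1[C@H:7](F)[C:4](=O)[O:3]1`?

The step drawn here, read from left to right, is a [2+2] cycloaddition of a ketene with a carbonyl compound to a beta-lactone.

Two bonds form, C7-C6 and C4-O3, and no pair of atoms comes apart. C7-C4 drops to a single bond. C6-O3 drops to a single bond as well.

What is the ketene on the left? It is fluoroketene. C4 is its central carbon, with one double bond to an unlabelled oxygen and another to C7. C7 carries one fluorine and one hydrogen.

What is the carbonyl compound? It is an aldehyde. C6 carries O3 through a double bond, along with one hydrogen and a methylene group. That methylene group is bonded to an oxygen of a methyl carbonate group.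

What stands on the right? It is a single molecule, with a four-membered ring of O3, C4, C7 and C6. C4 is the lactone carbonyl carbon, and the fluorine stands on the ring carbon beside it, C7. The methyl carbonate arm stands on C6, the ring carbon bonded to O3. C6 and C7 each bear one hydrogen and are drawn with a defined configuration.

The two levels differ in how the energy is computed, not in the structures: the geometries are those of B3LYP-D3(BJ)/def2-SVP; by reaction energy is meant the difference between the separate, relaxed molecules of the two sides; electronic energies in the gas phase are used throughout.

This step's reaction energy reads -44.8 kcal/mol at B3LYP-D3(BJ)/def2-SVP and -39.0 kcal/mol at B3LYP-D3(BJ)/def2-TZVP, a shift of +5.8 kcal/mol.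

Over 383 counted steps of this class, shifts run from +5.4 kcal/mol to +7.4 kcal/mol in eight cases of ten, with a median of +6.3 kcal/mol; among those counted, this step lies inside that span.

Given a further step of the class, the estimate of the reaction energy at B3LYP-D3(BJ)/def2-TZVP is the value at B3LYP-D3(BJ)/def2-SVP plus 6.3 kcal/mol; 1.1 kcal/mol is the margin, as far as that span reaches from the median; such a margin covers the move from one level to the other and says nothing of the error left at the second.

For this step the rule yields -44.8 kcal/mol plus 6.3 kcal/mol, that is -38.5 kcal/mol, against -39.0 kcal/mol at B3LYP-D3(BJ)/def2-TZVP; the two values lie 0.5 kcal/mol apart, inside the margin.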